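I start at the reactant end, with two separate molecules and the bonds as drawn. Here is the whole reaction: `C[C:8]#[N+:9][S-:7].FC(F)(F)/[N:3]=[CH:6]/c1ccccc1>>C[C:8]1=[N:9][S:7][N:3](C(F)(F)F)[C@H:6]1c1ccccc1`.

The step drawn here, read from left to right, is a 1,3-dipolar cycloaddition of a nitrile sulfide to an imine. This way round is computed here as a rival to the other one; whether partners of these two kinds take it in an experiment is not said here.

Now I read the atoms. I take the nitrile sulfide. C8 carries a methyl group. C8 is triple-bonded to N9. N9 is bonded to S7. N9 bears the formal plus charge, and S7 bears the formal minus charge. Then the imine. C6 carries a phenyl ring and one hydrogen. N3 carries a trifluoromethyl group. C6-N3 is drawn double.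

Now the right side. The product holds one ring of five atoms. The ring runs C8, N9, S7, N3, C6 and back to C8. The methyl group stays on C8, the phenyl ring on C6, the trifluoromethyl group on N3. The formal charges on N9 and S7 are gone.

I commit to the list of changes. Two bonds form: C8-C6 and S7-N3. C6-N3 drops to a single bond. C8-N9 is drawn triple on the left and double on the right.

Before any number, I fix my terms: barriers are counted from the complex of the two partners; unless something else is named they are given in electronic energy, in the gas phase, at B3LYP-D3(BJ)/def2-SVP. Also, by bond order is meant the Wiberg bond order in the IAO basis.

I want the top of the climb along the path. Where does the transition state lie? The transition state lies at 47% of the stretch of the path in which the bonds change. I look at C8-C6 and S7-N3 at that place. The calculation finds that at 47% of the stretch of the path in which the bonds change the electronic energy at B3LYP-D3(BJ)/def2-SVP in the gas phase is 18.2 kcal/mol above the complex of the two partners, with C8-C6 at 2.05 Å (bond order 0.41), S7-N3 at 2.51 Å (0.30).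

How high is the barrier? The calculation gives a barrier of 18.2 kcal/mol in electronic energy above the complex of the two partners at B3LYP-D3(BJ)/def2-SVP in the gas phase. Beside it I set a barrier of 20.0 kcal/mol in electronic energy above the complex of the two partners at ωB97M-V/def2-TZVP//B3LYP-D3(BJ)/def2-SVP in the gas phase.

How much of their change have the two forming bonds made at the transition state? The two forming bonds have made 38% of their change in bond order at the transition state, on average: by that measure (under 40% early, over 60% late) it is early; where it lies on the way, in per cent of the stretch, is another measure. Along the path the bonds change in one stage.

I cross the top and keep my eye on C8, C6, S7 and N3. What lengths and bond orders do C8-C6 and S7-N3 show past the transition state? In the calculation, at 76% of the stretch of the path in which the bonds change the electronic energy at B3LYP-D3(BJ)/def2-SVP in the gas phase is 4.7 kcal/mol above the complex of the two partners, with C8-C6 at 1.61 Å (bond order 0.87), S7-N3 at 2.25 Å (0.64). The point at 76% of that stretch is not the path's end: its energy stands 18.2 kcal/mol above the minimum at the product end of the path. The calculation returns a -13.5 kcal/mol reaction energy in electronic energy between the minima at the two ends of the path at B3LYP-D3(BJ)/def2-SVP in the gas phase. This step's reaction energy is better taken from ωB97M-V/def2-TZVP, which on the same geometries gives -25.2 kcal/mol.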